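The problem as it is set: take the step `CCO[C-:7]=[O+:2][CH3:8]>>CCO[C:7](=[O:2])[CH3:8]`. I am asked how high the barrier is, and how long O2-C8 and C7-C8 are at the transition state. On the convention: energies are given in enthalpy at ωB97X-D3/def2-TZVP in the gas phase, unless something else is named, and a barrier is counted from the reactant as the data set optimised it. The data set of Grambow, Pattanaik and Green reports no path followed down from this saddle point; it checked that the motion of the imaginary mode fits the bonds that change; the energies at ωB97X-D3/def2-TZVP are the set's, and the bond orders, the charges and any energy named at B3LYP-D3(BJ)/def2-SVP are ours, on the set's geometries. The data set lists this step in the opposite direction: the side told here as the reactant is the one that it lists as the product, and the barrier told here is counted from the data set's own energies of the saddle point and of that side.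

I begin with the drawing of the reactant, `CCO[C-:7]=[O+:2][CH3:8]`. C7 carries a formal negative charge. O2 carries a formal positive charge and bears the methyl carbon C8. An ethoxy group also sits on C7. Now the product, `CCO[C:7](=[O:2])[CH3:8]`. C8 is bonded to C7, both formal charges are gone, and the molecule is an ethyl ester.

Which bonds change? O2-C8 breaks. C7-C8 forms. That is all the drawing demands: a methyl group goes from oxygen to the neighbouring carbon within one molecule. I commit to that.

What kind of transition state is it? C7, O2 and C8 are the reacting atoms, and C7 and O2 are bonded throughout. So the three atoms make a ring of three, with the methyl carbon bridging the other two.

How high should it be, judged from the structures alone? The forecaster reasoned that the charge separation of the reactant is costly, and it reasoned that the neutral product should lie well below it. The forecaster inferred from so large a release of energy that the saddle point would come early. It thought that O2-C8 would be only slightly stretched there, and that C7-C8 would still be long. The forecaster judged methyl a poor group for carrying positive character in a bridging position, so it expected a barrier that is not negligible. It thought nevertheless that shifts of this kind should be fast at ordinary temperatures.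

Now the numbers, one question at a time. I take the energy balance of the two sides, for which the calculation gives a -61.3 kcal/mol reaction energy in enthalpy at ωB97X-D3/def2-TZVP in the gas phase (between the two sides as the data set optimised them). Next the climb itself, for which the calculation gives a barrier of 47.8 kcal/mol in enthalpy at ωB97X-D3/def2-TZVP in the gas phase (above the reactant as the data set optimised it). On the barrier: the blind forecast of 21.0 kcal/mol for the barrier in enthalpy at ωB97X-D3/def2-TZVP in the gas phase (above the reactant as the data set optimised it) was 26.8 kcal/mol too low. The way back follows from the same three pictures, and the calculation gives a 109.0 kcal/mol reverse barrier in enthalpy at ωB97X-D3/def2-TZVP in the gas phase (above the product as the data set optimised it).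

Then the geometry of the three-membered ring. I need reference lengths to read it against. The calculation gives O2-C8 measuring 1.43 Å in the reactant as the data set optimised it. It gives C7-C8 measuring 1.50 Å in the product as the data set optimised it. The saddle point itself shows lengths of 1.78 Å for O2-C8 and 1.86 Å for C7-C8 at the transition state. On the breaking bond: the forecast of 1.88 Å for O2-C8 was 0.10 Å too long, which counts as a hit. On the forming bond: the forecast of 2.05 Å for C7-C8 was 0.19 Å too long.

How far have the bonds changed at the saddle point? A word on terms: by bond order is meant the Wiberg bond order in the IAO basis, by charge the IAO charge, at B3LYP-D3(BJ)/def2-SVP on the data set's geometries. The calculation gives O2-C8 with a bond order of 0.44 at the transition state and C7-C8 with a bond order of 0.54. The bond that closes the ring appears as C7-O2 with a bond order of 1.45. On the share of change: the two forming and breaking bonds have made 55% of their change in bond order on average. On where the saddle point stands: the transition state is central. That is later than the early saddle point that the forecaster expected.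

What about the charges on the three ring atoms? In the reactant the calculation puts 0.07 e on C7 in the reactant as the data set optimised it, -0.18 e on C8 and -0.30 e on O2. At the transition state it puts 0.21 e on C7 at the transition state, -0.24 e on C8 and -0.40 e on O2.

I have what was asked.

The answer: a barrier of 47.8 kcal/mol in enthalpy at ωB97X-D3/def2-TZVP in the gas phase (above the reactant as the data set optimised it); O2-C8 at 1.78 Å and C7-C8 at 1.86 Å at the transition state.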